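`[BH3-:1][NH3+:4].C1COC([C:7](C2CC2)=[O:6])O1>>[BH2:1][NH2:4].C1COC([C@@H:7](C2CC2)[OH:6])O1`

`[BH3-:1][NH3+:4].c1cc([C:7](C2CC2)=[O:6])co1>>[BH2:1][NH2:4].c1cc([C@@H:7](C2CC2)[OH:6])co1`

One class holds both reactions shown: taken from left to right as drawn, either one is a transfer of two hydrogens from an amine borane to a carbonyl group.

Both reactions start from the same amine borane, `[BH3-:1][NH3+:4]`, and in both the carbonyl carbon C7 carries a cyclopropyl ring. On the left-hand side of the 1,3-dioxolan-2-yl member, the amine borane stands beside the ketone `C1COC([C:7](C2CC2)=[O:6])O1`; on the left-hand side of the 3-furyl member, it stands beside the ketone `c1cc([C:7](C2CC2)=[O:6])co1`. The right-hand side of the 1,3-dioxolan-2-yl member holds `[BH2:1][NH2:4]` and the alcohol `C1COC([C@@H:7](C2CC2)[OH:6])O1`; that of the 3-furyl member holds the same boron-nitrogen molecule and the alcohol `c1cc([C@@H:7](C2CC2)[OH:6])co1`. In both members, the right-hand side has two bonds that the left-hand side lacks, H4-O6 and H1-C7, and two bonds of the left-hand side are gone, H4-N4 and B1-H1. C7-O6 drops to a single bond. The one group that is changed is the ring on C7. In the 1,3-dioxolan-2-yl member it is a five-membered ring with two oxygens, bonded through the carbon between them; in the 3-furyl member it is a five-membered ring with one oxygen, bonded through a ring carbon. On each side of each reaction, this group sits directly on C7, an atom whose bonds change, and C7 separates it from O6.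

Reactants and products keep the structures optimised at B3LYP-D3(BJ)/def2-SVP, at whichever level their energy is computed; reaction energies are ranked with their signs, the more negative being the lower, and not ranked at 1.0 kcal/mol or less apart; right-hand side less left-hand side, taken between the separate, relaxed molecules of the two sides: that is either member's reaction energy; gas phase and electronic energy are common to the four reaction energies.

The 1,3-dioxolan-2-yl member's reaction energy at B3LYP-D3(BJ)/def2-SVP amounts to -21.4 kcal/mol, the 3-furyl member's to -11.3 kcal/mol, so that the 1,3-dioxolan-2-yl member lies 10.1 kcal/mol lower.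

The reaction energies at ωB97M-V/def2-TZVP are -22.8 kcal/mol (the 1,3-dioxolan-2-yl member) and -14.7 kcal/mol (the 3-furyl member); the two differ by 8.1 kcal/mol, with the 1,3-dioxolan-2-yl member the lower.

The difference, the 3-furyl member's reaction energy less the 1,3-dioxolan-2-yl member's, is what a formal exchange would cost or give: the 3-furyl member's reaction forwards together with the 1,3-dioxolan-2-yl member's backwards.

The step from B3LYP-D3(BJ)/def2-SVP to ωB97M-V/def2-TZVP changes the reaction energy of the 1,3-dioxolan-2-yl member by -1.4 kcal/mol and that of the 3-furyl member by -3.4 kcal/mol; that takes the difference from +10.1 kcal/mol to +8.1 kcal/mol: a change of 2.0 kcal/mol.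

The count for this class covers 271 pairs built from 249 reactions: the median sizes are 1.7 kcal/mol for the shift of a reaction energy and 0.5 kcal/mol for the change of a difference; in eight pairs out of ten the change stays at 1.3 kcal/mol or less; 198 pairs can be ranked at B3LYP-D3(BJ)/def2-SVP, and at ωB97M-V/def2-TZVP the ranking is unchanged in 183, reversed in none and lost, as too close, in 15; this pair is part of that count.

Looking ahead to the next pair of this class, carry the difference at B3LYP-D3(BJ)/def2-SVP over unchanged; eight times out of ten the difference at ωB97M-V/def2-TZVP lies within 1.3 kcal/mol of that; the ranking is kept in 183 of 198 ranked pairs; for a single reaction energy the median shift is 1.7 kcal/mol, two times the difference's 0.5 kcal/mol or more; the 1.3 kcal/mol reflects how the differences scatter, not how accurate either level is.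

This pair's own difference changes by 2.0 kcal/mol between the two settings, outside the rule's 1.3 kcal/mol; the 1,3-dioxolan-2-yl member stays the lower member, at B3LYP-D3(BJ)/def2-SVP and at ωB97M-V/def2-TZVP.

How often such an estimate holds was counted on some computed cases of the class; for further cases it may hold less often.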